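What do the two paths have in common? Each starts from a six-membered ring that carries a methyl group, a phenyl group and a ring carbonyl: `C[C@H:8]1[CH:7]=[C:4](c2ccccc2)[CH2:9][O:3][C:5]1=O` on one path, `C[C@@H:8]1[CH:7]=[C:4](c2ccccc2)[CH2:9][O:3][C:5]1=O` on the other. These two drawings are mirror images, and either enantiomer can take either path. Reading the labels, the methyl group stands on C8 and the phenyl group on C4. C5 is the carbonyl carbon, bonded to O3, and C9 is the methylene carbon between C4 and O3.

What must happen to these atoms? Each path loses carbon dioxide, `O=[C:5]=[O:3]`, in one step. C8-C5 breaks and C9-O3 breaks. O3-C5 rises to a double bond, and so do C4-C9 and C8-C7, while C7-C4 drops to a single bond. The list of changing bonds is one list for the two paths.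

The name of the product is what separates them. The Z-alkene path ends at `[CH2:9]=[C:4](/[CH:7]=[CH:8]\C)c1ccccc1`, the E-alkene path at `[CH2:9]=[C:4](/[CH:7]=[CH:8]/C)c1ccccc1`, and the double bond C8-C7 carries that name.

The drawings settle which atoms change partners, and they leave the rest open. How long are the two breaking bonds at each transition state? How high is each barrier?

Take the Z-alkene path. Its optimised saddle point has 1.81 Å for C8-C5 and 2.16 Å for C9-O3 at the Z-alkene transition state. On the E-alkene path, the computed structure has 1.84 Å for C8-C5 and 2.12 Å for C9-O3 at the E-alkene transition state.

Lengths leave the energy open, and a careful reader wants that next. What height does each transition state have? Barriers are counted from the reactant at its lowest located minimum; unless something else is named they are given in electronic energy, in the gas phase, at ωB97M-V/def2-TZVP//B3LYP-D3(BJ)/def2-SVP. The calculation finds that going from the Z-alkene path to the E-alkene path lowers the barrier in electronic energy above the reactant at its lowest located minimum at ωB97M-V/def2-TZVP//B3LYP-D3(BJ)/def2-SVP in the gas phase by 6.8 kcal/mol, from 52.1 kcal/mol to 45.3 kcal/mol. Set side by side, the E-alkene path is favoured over the Z-alkene path, of the paths computed.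

Where might the gap sit in the structures? Asking how far a bond has moved needs a measure, and here the bond orders are of Wiberg's kind, in the IAO basis, at B3LYP-D3(BJ)/def2-SVP. On that measure and in one distance, the two paths are about the same in the C8-C5 distance, the share of its change in bond order that C8-C5 has made and the share of its change in bond order that C9-O3 has made, all at the transition state. One distance remains to compare: C9-O3 at the Z-alkene transition state, 2.16 Å, is longer than that bond at the E-alkene transition state, 2.12 Å.

Which of the two breaking bonds has moved further on each path? At the Z-alkene transition state, C9-O3 is further along than C8-C5, and at the E-alkene transition state, C9-O3 is further along than C8-C5. And where does the saddle point stand along the path? In the calculation, the transition state is central in both paths.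

What of the two end points of the step? The reaction energy in electronic energy between the separate, relaxed molecules of the two sides at ωB97M-V/def2-TZVP//B3LYP-D3(BJ)/def2-SVP in the gas phase on the Z-alkene path, 3.3 kcal/mol, is higher than that on the E-alkene path, 1.1 kcal/mol.

One check remains for the sceptic, the energy at the level of the geometry itself. The barrier in electronic energy above the reactant at its lowest located minimum at B3LYP-D3(BJ)/def2-SVP in the gas phase on the Z-alkene path, 46.5 kcal/mol, is higher than that on the E-alkene path, 39.8 kcal/mol.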